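`COc1ccc([C:7]2=[CH:4][C@H:5](C)[C:2](=[O:3])[CH2:1]2)cc1`

Let us begin with what stays put on the board in both reactions. Each starts from a five-membered ring that holds a ketone carbon, C2, with O3 on it. A methyl group sits on C5, and C4 and C7 share a double bond. In each reaction C5-C2 breaks and C1-C2 breaks, and C2 leaves with O3 as carbon monoxide. The four carbons left behind open into a diene: C5-C4 rises to a double bond, C7-C1 rises to a double bond, and C4-C7 drops to a single bond, while in the carbon monoxide C2-O3 rises to a triple bond. We write one of the two out in full, `COc1ccc([C:7]2=[CH:4][C@H:5](C)[C:2](=[O:3])[CH2:1]2)cc1>>COc1ccc([C:7](/[CH:4]=[CH:5]/C)=[CH2:1])cc1.[C-:2]#[O+:3]`, and the other runs through the same atoms.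

Now the one thing we change, the group on C7. It is 4-methoxyphenyl in `COc1ccc([C:7]2=[CH:4][C@H:5](C)[C:2](=[O:3])[CH2:1]2)cc1` and formyl in `C[C@H:5]1[CH:4]=[C:7](C=O)[CH2:1][C:2]1=[O:3]`. C7 belongs to neither of the two breaking bonds. It is bonded directly to C1, one end of C1-C2. C5, an end of the other breaking bond, lies beyond C4. That leaves us with two open questions. How high is the barrier with each group on C7? And what happens to each of the two breaking bonds at the transition state?

Let us fix our convention for energies: unless something else is named, an energy here is an electronic energy at ωB97M-V/def2-TZVP on geometries from B3LYP-D3(BJ)/def2-SVP in the gas phase, and a barrier is counted from the reactant at its lowest located minimum. On the barrier itself, going from the formyl member to the 4-methoxyphenyl member raises the barrier in electronic energy above the reactant at its lowest located minimum at ωB97M-V/def2-TZVP//B3LYP-D3(BJ)/def2-SVP in the gas phase by 2.3 kcal/mol, from 52.9 kcal/mol to 55.2 kcal/mol.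

Now we look at the two transition states, and we need one more convention: by bond order is meant the Wiberg bond order in the IAO basis, at B3LYP-D3(BJ)/def2-SVP. C1 stands directly on C7, and we take C1-C2 up now. How long is it in each member, and how far has it come? C1-C2 at the transition state of the 4-methoxyphenyl member, 2.06 Å, is longer than that bond at the transition state of the formyl member, 1.93 Å, and the share of its change in bond order that C1-C2 has made at the transition state of the formyl member, 47%, is smaller than that at the transition state of the 4-methoxyphenyl member, 54%.

Next comes the other bond, C5-C2, with C4 between C5 and C7. C5-C2 at the transition state of the formyl member, 2.36 Å, is longer than that bond at the transition state of the 4-methoxyphenyl member, 2.18 Å, and the share of its change in bond order that C5-C2 has made at the transition state of the 4-methoxyphenyl member, 62%, is smaller than that at the transition state of the formyl member, 71%.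

Let us now set the two bonds of one member against each other. At the transition state of the formyl member, C5-C2 is further along than C1-C2, and C1-C2 at the transition state of the formyl member, 1.93 Å, is shorter than C5-C2, 2.36 Å. Turning to the 4-methoxyphenyl member, C5-C2 at the transition state of the 4-methoxyphenyl member, 2.18 Å, is longer than C1-C2, 2.06 Å.

Where on the path do these structures stand? The transition state is central in both members. And where does the step end, once carbon monoxide and the diene have separated? The reaction energy in electronic energy between the separate, relaxed molecules of the two sides at ωB97M-V/def2-TZVP//B3LYP-D3(BJ)/def2-SVP in the gas phase for the formyl member, 24.5 kcal/mol, and that for the 4-methoxyphenyl member, 25.3 kcal/mol, are about the same.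

Does the C1-C2 distance at the transition state go along with the barrier in this pair?

In this pair the lower barrier in electronic energy above the reactant at its lowest located minimum at ωB97M-V/def2-TZVP//B3LYP-D3(BJ)/def2-SVP in the gas phase goes with the shorter C1-C2 distance at the transition state.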